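Groups on the reacting atoms come straight from the drawing of the step, `Cc1cc(-c2cc(F)cc(F)c2)c[n:6][c:5]1[N:3]=[N+:9]=[N-:7]>>Cc1cc(-c2cc(F)cc(F)c2)c[n:6]2[c:5]1[n:3][n:9][n:7]2`. C5 is a ring carbon of the pyridine and carries the azide chain, bonded through N3, with N9 in the middle and N7 at the free end. The formal charges sit on that chain: plus on N9, minus on N7. N6 is the ring nitrogen right next to C5. The methyl group stands on the other ring neighbour of C5, on the side away from N6. The difluorophenyl group stands on a ring carbon two ring bonds from N6. The bond to watch is N6-N7: it forms, and a ring closes. The drawn product has a five-membered ring of four nitrogens and one carbon, fused to the six-membered ring.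

The step drawn here, read from left to right, is an azide-tetrazole ring closure.

The forecaster reasoned that N6 and N7 would be held close when the azide lies on the side of the ring nitrogen. The main cost should be bending the azide unit and giving up part of its conjugation with the ring. The methyl group was thought to stay clear of the closing ring and to enrich N6 slightly. The difluorophenyl group should pull density from the pyridine, and that should raise the barrier a little. The forecaster argued that the bicycle would gain from the new tetrazole but give up the flexibility and conjugation of the open azide. The gas phase would offer no polar medium to favour the dipolar bicycle, so the forecaster expected the product to end only mildly below the reactant.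

From here on, unless something else is named, barriers are counted from the reactant at its lowest located minimum and given in electronic energy, in the gas phase, at ωB97M-V/def2-TZVP//B3LYP-D3(BJ)/def2-SVP.

For the closure of N6-N7, the calculation finds a 19.8 kcal/mol barrier above the reactant at its lowest located minimum, in electronic energy at ωB97M-V/def2-TZVP//B3LYP-D3(BJ)/def2-SVP in the gas phase. Concerning the climb, the blind forecast of 23.0 kcal/mol for the barrier in electronic energy above the reactant at its lowest located minimum at ωB97M-V/def2-TZVP//B3LYP-D3(BJ)/def2-SVP in the gas phase was 3.2 kcal/mol too high.

The minimum at the reactant end of the path is a starting point of its own, and counting from there gives a 19.8 kcal/mol barrier above the minimum at the reactant end of the path, in electronic energy at ωB97M-V/def2-TZVP//B3LYP-D3(BJ)/def2-SVP in the gas phase.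

Now the method, with the structures left alone. Level after level on the same structures (the saddle point and the minima on both sides, from B3LYP-D3(BJ)/def2-SVP), the barrier in electronic energy above the reactant at its lowest located minimum in the gas phase reads 20.2 kcal/mol at B3LYP-D3(BJ)/def2-SVP, 18.0 kcal/mol at B3LYP/6-31G(d), 22.4 kcal/mol at M06-2X/6-311+G(d,p), 23.3 kcal/mol at M06-2X/def2-TZVP and 19.8 kcal/mol at ωB97M-V/def2-TZVP. Taking the geometry's own level as the reference, in electronic energy in the gas phase, the change from B3LYP-D3(BJ)/def2-SVP to B3LYP/6-31G(d)//B3LYP-D3(BJ)/def2-SVP lowers the barrier, counted from the reactant at its lowest located minimum, by 2.2 kcal/mol. In the other direction, in electronic energy in the gas phase, the change from B3LYP-D3(BJ)/def2-SVP to M06-2X/6-311+G(d,p)//B3LYP-D3(BJ)/def2-SVP raises the barrier, counted from the reactant at its lowest located minimum, by 2.2 kcal/mol. In electronic energy in the gas phase, the change from B3LYP-D3(BJ)/def2-SVP to M06-2X/def2-TZVP//B3LYP-D3(BJ)/def2-SVP raises the barrier, counted from the reactant at its lowest located minimum, by 3.1 kcal/mol.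

Solvent comes last, two solvents with two models each. The barrier, counted from the reactant at its lowest located minimum, falls by 1.1 kcal/mol on the way from the gas phase into a conductor-like polarizable continuum model of acetonitrile, at B3LYP-D3(BJ)/def2-SVP, in electronic energy. With the second model of that solvent, the barrier, counted from the reactant at its lowest located minimum, falls by 1.9 kcal/mol on the way from the gas phase into the SMD (solvation model based on density) continuum model of acetonitrile, at B3LYP-D3(BJ)/def2-SVP, in electronic energy. Then the other solvent: the barrier, counted from the reactant at its lowest located minimum, moves by 0.6 kcal/mol on the way from the gas phase into a conductor-like polarizable continuum model of toluene, at B3LYP-D3(BJ)/def2-SVP, in electronic energy: the two values count as about the same. Its second model completes the set: the barrier, counted from the reactant at its lowest located minimum, falls by 1.2 kcal/mol on the way from the gas phase into the SMD (solvation model based on density) continuum model of toluene, at B3LYP-D3(BJ)/def2-SVP, in electronic energy.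

That leaves where the step leads. The closure has a reaction energy that comes to -4.9 kcal/mol between the minima at the two ends of the path, in electronic energy at ωB97M-V/def2-TZVP//B3LYP-D3(BJ)/def2-SVP in the gas phase. The step shows a reaction energy that comes to -4.9 kcal/mol between the reactant and the product, each at its lowest located minimum, in electronic energy at ωB97M-V/def2-TZVP//B3LYP-D3(BJ)/def2-SVP in the gas phase. The geometry's own method gives a reaction energy that comes to 1.2 kcal/mol between the minima at the two ends of the path, in electronic energy at B3LYP-D3(BJ)/def2-SVP in the gas phase. The blind forecast of -4.0 kcal/mol for the reaction energy in electronic energy between the reactant and the product, each at its lowest located minimum at ωB97M-V/def2-TZVP//B3LYP-D3(BJ)/def2-SVP in the gas phase was 0.9 kcal/mol too high, which counts as a hit.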